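I start with what is drawn. One partner is `C=NC`, labelled `C[N:8]=[CH2:3]`. C3 is a terminal methylene carbon, doubly bonded to N8, and N8 carries a methyl group. The other partner is `CCCN`, labelled `C[CH2:4][CH2:5]N`. C5 bears the amino group and H5. Its neighbour C4 bears a methyl group and H4.

Now the products: `C/[CH:4]=[CH:5]\N` and `C[NH:8][CH3:3]`. I list the changes. H5-C5 breaks. N8-H5 forms. H4-C4 breaks. C3-H4 forms. C5-C4 rises to a double bond. C3-N8 drops to a single bond. Two hydrogens cross over, one to each end of the imine. At the transition state the reacting atoms form a ring of six.

What would one expect from the structures alone? The forecaster reasoned that the hydrogen on the amino-bearing carbon is the hydridic one, yet it thought this hydrogen goes to the nitrogen end of the imine. The plain hydrogen on the neighbouring carbon would have to go to the imine carbon. The forecaster judged this pairing a mismatch, and it reasoned that both bonds to be broken are strong. It therefore expected a costly climb. The forecaster thought the bond next to the amino group to be the weaker one, so it expected H5-C5 to change before C3-H4. It pictured the second hydrogen catching up afterwards, so that the path would run in two stages through one saddle. The forecaster assumed the reaction to be close to thermoneutral, so the transition state should be central.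

Now I walk the path. I fix my conventions: unless something else is named, an energy here is an electronic energy at B3LYP-D3(BJ)/def2-SVP in the gas phase, and a barrier is counted from the complex of the two partners. Also, by bond order is meant the Wiberg bond order in the IAO basis, by charge the IAO charge.

I look at the four bonds to the two travelling hydrogens, near the reactant end. In the calculation, 25% into the stretch of the path in which the bonds change, the electronic energy at B3LYP-D3(BJ)/def2-SVP in the gas phase stands at 24.0 kcal/mol above the complex of the two partners; C3-H4 is 1.75 Å long (bond order 0.09), N8-H5 is 1.70 Å long (0.10), H4-C4 is 1.12 Å long (0.86), H5-C5 is 1.09 Å long (0.84).

Where is the top? I commit to the location: the transition state comes at 59% of the stretch of the path in which the bonds change. The climb comes out as a 46.0 kcal/mol barrier in electronic energy above the complex of the two partners at B3LYP-D3(BJ)/def2-SVP in the gas phase. On the same geometry, the second level gives a 54.7 kcal/mol barrier in electronic energy above the complex of the two partners at ωB97M-V/def2-TZVP//B3LYP-D3(BJ)/def2-SVP in the gas phase. For the height, the blind forecast of 38.0 kcal/mol for the barrier in electronic energy above the complex of the two partners at B3LYP-D3(BJ)/def2-SVP in the gas phase lies 8.0 kcal/mol under the calculated value.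

How do the four bonds stand at the top? One comparison is available: at the transition state, C3-H4 is less advanced than N8-H5. Another concerns the two breaking bonds: H5-C5 is further along than H4-C4 at the transition state.

Next I look at the same four bonds on the product side of the saddle. There, 74% into the stretch of the path in which the bonds change, the electronic energy at B3LYP-D3(BJ)/def2-SVP in the gas phase stands at 36.1 kcal/mol above the complex of the two partners; C3-H4 is 1.21 Å long (bond order 0.72), N8-H5 is 1.06 Å long (0.76), H4-C4 is 1.55 Å long (0.23), H5-C5 is 1.65 Å long (0.15).

What about the midpoints of the two bonds the sequence question names? The optimised path has this: H5-C5 is half changed at 54% of the stretch of the path in which the bonds change, and C3-H4 is half changed at 63% of that stretch. Concerning the sequence, the blind forecast that H5-C5 would change before C3-H4 along the path has the numbers leaning in its favour: they put H5-C5 ahead, though not by enough on every measure for a firm call.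

The forecast that the path would run in two stages does not hold: the path has a single stage.

As to where the saddle sits, the forecast that the transition state would be central holds: judged by how far the bond changes have come, the transition state is central.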